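Notes for later, so I can rebuild this without looking anything up.

Reactant end of the path: two separate molecules, with no bond between them yet. The whole step as drawn is `CS(=O)(=O)[N:6]=[N+:7]=[N-:4].CS(=O)(=O)/[CH:5]=[CH:2]/C>>CS(=O)(=O)[N:6]1[N:7]=[N:4][C@@H:5](S(C)(=O)=O)[C@@H:2]1C`. As drawn, from left to right, this step is a 1,3-dipolar cycloaddition of an azide to an alkene.

Reading the left side first. In the azide, N6 carries a methylsulfonyl group and is bonded to N7, and N7 is bonded to the terminal N4. As drawn, N7 has a formal plus charge and N4 a formal minus charge. In the alkene, C5 and C2 share the double bond; C5 carries the second methylsulfonyl group and C2 carries a methyl group. Each of the two carbons also has one hydrogen.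

Now the right side. Two bonds form, N6-C2 and N4-C5. So the sulfonyl-bearing carbon C5 ends up on the terminal nitrogen N4, and the methyl-bearing carbon C2 ends up on N6, the nitrogen with the sulfonyl group. C2-C5 drops to a single bond, and N6-N7 drops to a single bond. Walking round the drawn ring: N6 to N7, N7 to N4 by a double bond, N4 to C5, C5 to C2, and C2 back to N6. That ring has five atoms, and the formal charges on N7 and N4 are gone from it.

Conventions, for the numbers from here on. The setting, unless another is named: electronic energy, B3LYP-D3(BJ)/def2-SVP, the gas phase, with a barrier measured from the complex of the two partners. The charges are IAO charges and the bond orders are of Wiberg's kind, in the IAO basis.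

How far apart are N6 and C2, and N4 and C5, near the start of the stretch, and where does the energy stand there? In the calculation, the point at 2% of the stretch of the path in which the bonds change has an electronic energy at B3LYP-D3(BJ)/def2-SVP in the gas phase of 12.7 kcal/mol above the complex of the two partners, with 2.47 Å for N6-C2 (bond order 0.06), 2.71 Å for N4-C5 (0.04).

Where does the transition state lie? On the computed path, the transition state lies at 43% of the stretch of the path in which the bonds change.

How high is that saddle point? The calculation gives a 21.2 kcal/mol barrier above the complex of the two partners, in electronic energy at B3LYP-D3(BJ)/def2-SVP in the gas phase. Right beside it stands a 24.6 kcal/mol barrier above the complex of the two partners, in electronic energy at ωB97M-V/def2-TZVP//B3LYP-D3(BJ)/def2-SVP in the gas phase.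

How far have the forming bonds come at the saddle point, going by bond order? The two forming bonds have made 34% of their change in bond order at the transition state, on average: by that measure (under 40% early, over 60% late) it is early; where it lies on the way, in per cent of the stretch, is another measure. The path runs in one stage.

How long are N6-C2 and N4-C5 near the close of the stretch, and what is the energy there? The computed path has it that the point at 97% of the stretch of the path in which the bonds change has an electronic energy at B3LYP-D3(BJ)/def2-SVP in the gas phase of 9.8 kcal/mol below the complex of the two partners, with 1.57 Å for N6-C2 (bond order 0.88), 1.60 Å for N4-C5 (0.93).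

At 97% of that stretch the path is not yet at its end: the energy there lies 9.3 kcal/mol above the minimum at the product end of the path. The computed step has a reaction energy that comes to -19.1 kcal/mol between the minima at the two ends of the path, in electronic energy at B3LYP-D3(BJ)/def2-SVP in the gas phase.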